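I start from the drawing. I take the bromo member as drawn: `Br[c:9]1o[cH:8][cH:3][cH:1]1.Fc1cc(F)cc([CH:6]=[O:5])c1>>Fc1cc(F)cc([C@H:6]2[C@:9]3(Br)O[C@@H:8]([CH:3]=[CH:1]3)[O:5]2)c1`. The five-membered ring `Br[c:9]1[cH:1][cH:3][cH:8]o1` holds one oxygen, and bromine sits on C9, right beside that oxygen. The partner `[O:5]=[CH:6]c1cc(F)cc(F)c1` is an aldehyde with two fluorines on its aryl ring. C6 is the aldehyde carbon and O5 is its oxygen. C8 is the other ring carbon beside the ring oxygen, and it carries hydrogen. Two bonds form: C9-C6 and C8-O5. C1-C3 rises to a double bond. C9-C1, C3-C8 and C6-O5 each drop to a single bond.

Now the one change. The methoxy member starts from `CO[c:9]1[cH:1][cH:3][cH:8]o1` with the same aldehyde. Only the group on C9 differs. That group stands directly on an atom that takes a new bond.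

The forecaster expected positive charge to develop over C9, C1 and C3 once C8-O5 began to form. The forecaster reasoned that the methoxy oxygen would stabilise that charge at C9. The forecaster thought a methoxy group should also raise the highest occupied orbital of the ring. The forecaster reasoned that bromine would pull electron density inductively and leave the ring less nucleophilic. The forecaster expected the methoxy member to have the lower barrier. The forecaster judged that donor strength at the bond-forming carbon should matter strongly for the gap.

The level is ωB97M-V/def2-TZVP//B3LYP-D3(BJ)/def2-SVP in the gas phase, the energies are given in electronic energy and a barrier is counted from the separated molecules, unless something else is named. On the two barriers, the blind forecast that the methoxy member would have the lower barrier does not hold: the barrier in electronic energy above the separated molecules at ωB97M-V/def2-TZVP//B3LYP-D3(BJ)/def2-SVP in the gas phase for the bromo member, 22.0 kcal/mol, is lower than that for the methoxy member, 23.1 kcal/mol. The blind forecast of 4.0 kcal/mol for the gap by which the methoxy member would lie below the other, both barriers taken in electronic energy above the separated molecules at ωB97M-V/def2-TZVP//B3LYP-D3(BJ)/def2-SVP in the gas phase, came out 5.1 kcal/mol too large. From one member to the other, the barrier in electronic energy above the separated molecules at ωB97M-V/def2-TZVP//B3LYP-D3(BJ)/def2-SVP in the gas phase of the bromo member lies 1.1 kcal/mol below that of the methoxy member.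

I turn to the two transition states. The charges are IAO charges and the bond orders are of Wiberg's kind, in the IAO basis, at B3LYP-D3(BJ)/def2-SVP. The group sits on C9. The bond I ask about now is C9-C6, and then C8-O5. The two members are about the same in the C9-C6 distance, the C8-O5 distance, the charge on C8 and the charge on O5, all at the transition state.

I move to the atom that carries the group. Here the charge on C9 at the transition state of the bromo member, 0.08 e, is more negative than that at the transition state of the methoxy member, 0.35 e. Its new partner comes next: the charge on C6 at the transition state of the methoxy member, 0.09 e, is more negative than that at the transition state of the bromo member, 0.12 e.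

Where on the path do these saddle points stand? The transition state is central in both members.

Where does the step end? The reaction energy in electronic energy between the separate, relaxed molecules of the two sides at ωB97M-V/def2-TZVP//B3LYP-D3(BJ)/def2-SVP in the gas phase for the bromo member, 0.1 kcal/mol, is higher than that for the methoxy member, -1.4 kcal/mol.

One more pair of barriers remains. The barrier in electronic energy above the separated molecules at B3LYP-D3(BJ)/def2-SVP in the gas phase for the methoxy member, 21.6 kcal/mol, and that for the bromo member, 21.5 kcal/mol, are about the same.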